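The groups on and next to the reacting atoms can be read straight off the reaction as drawn: `CC(C)[C@@H:3](C)[C:6](=O)[N:2]=[N+:8]=[N-:7]>>CC(C)[C@@H:3](C)[N:2]=[C:6]=O.[N:8]#[N:7]`. The step drawn here, read from left to right, is a Curtius rearrangement. The reactant is an acyl azide. Its carbon C3 is a stereocentre that carries a hydrogen, a methyl group, an isopropyl group and the carbonyl carbon C6. C6 bears a doubly bonded oxygen, and its remaining bond runs to N2, the inner nitrogen of the azide chain. That chain runs from N2 through N8 to the terminal N7, with a double bond between each neighbouring pair; N8 carries the formal positive charge and N7 the formal negative charge, while N2 is formally neutral. The hydrogen, the methyl group and the isopropyl group stand on C3 on both sides of the arrow and take part in no bond change. Between the two sides, C3-C6 breaks and N2-N8 breaks. The new bond C3-N2 forms, so the carbon C3 passes from C6 to N2. C6-N2 rises to a double bond, and N8-N7 rises to a triple bond. The products are two separate molecules. One is the isocyanate `CC(C)[C@@H:3](C)[N:2]=[C:6]=O`, in which N2 now bears C3 and a double bond to C6, and C6 bears two double bonds, to N2 and to the oxygen. The other is dinitrogen, `[N:8]#[N:7]`, made of N8 and N7, with neither formal charge left. The stereocentre C3 is drawn with the same arrangement on both sides, N2 standing in the position that C6 holds in the reactant. The geometries come from B3LYP-D3(BJ)/def2-SVP; the barriers, electronic energies in the gas phase, count from the reactant at its lowest located minimum. At B3LYP-D3(BJ)/def2-SVP this step's barrier is 33.7 kcal/mol, at B3LYP-D3(BJ)/def2-TZVP 28.2 kcal/mol: a move by -5.5 kcal/mol. Its class, 203 steps computed alike, has a median of -5.7 kcal/mol for that change, with eight of ten from -6.8 kcal/mol to -5.2 kcal/mol: this step lies inside that span. A next step of this class computed alike: its barrier at B3LYP-D3(BJ)/def2-SVP plus the class's median, give or take 1.1 kcal/mol, is what to expect at B3LYP-D3(BJ)/def2-TZVP: it held in eight of ten or more of these steps. For this step too the sum came within the allowance: 28.0 kcal/mol, 0.2 kcal/mol from its barrier at B3LYP-D3(BJ)/def2-TZVP.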